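Student: What happens when the methanethiolate meets this substrate?

Tutor: How high does the transition state stand, and what does it look like? Let us begin with the drawing: `N1(c2c(OC)[c:6]([Cl:5])nc(NC)n2)CCN(C)CC1.C[S-:3]>>C1CN(C)CCN1c1nc(n[c:6]([S:3]C)c1OC)NC.[Cl-:5]`. The step is an attack of an anion on a halogen-bearing aromatic carbon.

The substrate is built on a six-membered ring that holds two nitrogens. C6 is one of its carbons, and it bears Cl5. The ring neighbours of C6 are a ring nitrogen on one side and the carbon with the methoxy group on the other. Elsewhere on the ring stand a methylamino group and a second six-membered ring, saturated, attached through one nitrogen and carrying a methyl group on its other nitrogen. The methanethiolate brings S3, which carries the negative charge as drawn.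

Two bonds change: C6-S3 forms and C6-Cl5 breaks. In the product, C6 is bonded to S3, which keeps its methyl group, and Cl5 is a chloride anion. That leaves several questions open. How long are these two bonds at the saddle point? How much of each is there? Which way does charge move between the partners? And how much energy does all this cost?

Take the carbon-chlorine bond in the reactant: the optimised structure shows C6-Cl5 of length 1.75 Å in the path's first minimum. The saddle point shows C6-S3 measuring 2.55 Å and C6-Cl5 at 1.77 Å at the saddle. The product has a C6-S3 length of 1.77 Å at the path's product end.

Now the amount of bond at the saddle point. Here the charges and the Wiberg bond orders were computed with GFN2-xTB. The transition state has a C6-S3 bond order of 0.31 in the transition structure and a C6-Cl5 bond order of 0.92.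

Which partner gives electrons? In the calculation, the methanethiolate has given up charge at the transition state, and the substrate has taken up charge at the transition state.

Now the height. OrbMol v2 (a neural network potential) gave both geometries and energies. For what follows, the zero is the two partners' complex, in gas-phase free energy (low modes treated after Grimme, 1 atm and 298 K), unless noted. The computation yields a barrier of 14.2 kcal/mol. And where does the step come out? Its balance is a reaction energy of -31.8 kcal/mol, from one end of the path to the other, the products staying together as one complex. One initial conformer lies behind the barrier. The potential approximates ωB97M-V with def2-TZVPD. To match DFT on similar steps, the energy of the saddle point was lowered by three tenths of a kcal/mol.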